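The (methoxycarbonyl)methyl member: `COC(=O)C[C:5](=[O:6])[CH2:9][Si:2](C)(C)C>>COC(=O)C[C:5]([O:6][Si:2](C)(C)C)=[CH2:9]`

The cyclopropyl member: `C[Si:2](C)(C)[CH2:9][C:5](C1CC1)=[O:6]>>C[Si:2](C)(C)[O:6][C:5](C1CC1)=[CH2:9]`

The two reactions shown share their class: either one, taken from left to right as drawn, is a 1,3-shift of a silyl group from carbon to oxygen.

Same in both: the left-hand side is a ketone, with C5 double-bonded to O6 and single-bonded to C9, and C9 is a methylene carrying Si2, the silicon of a trimethylsilyl group. The right-hand side of both is a silyl enol ether, with Si2 bonded to O6 and C9 now a terminal methylene double-bonded to C5. Each side is one molecule. Bond bookkeeping, once for both members: Si2-O6 is the new bond on the right, and Si2-C9 is gone. C5-O6 drops to a single bond, and C9-C5 rises to a double bond.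

The one group that differs is the substituent on C5. In the (methoxycarbonyl)methyl member it is a methylene carrying a methyl ester: that methylene carbon is bonded to C5, and the ester carbon is two bonds from C5. In the cyclopropyl member, a ring carbon is bonded straight to C5. In each member, on the left-hand and the right-hand side alike, the group stands on C5, an atom whose bonds change.

Which member has the lower, that is the more negative, reaction energy is said only for differences above 1.0 kcal/mol; neither the kind of energy nor the medium changes: each number is an electronic reaction energy in the gas phase; for both members the reaction energy is taken between the reactant and the product, each at its lowest located minimum, right-hand side less left-hand side; reactants and products keep the structures optimised at B3LYP-D3(BJ)/def2-SVP, at whichever level their energy is computed.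

For the reaction energy at M06-2X/def2-TZVP the calculation returns -12.5 kcal/mol for the (methoxycarbonyl)methyl member and -9.9 kcal/mol for the cyclopropyl member; the two differ by 2.6 kcal/mol, with the (methoxycarbonyl)methyl member the lower.

The (methoxycarbonyl)methyl member's reaction energy at ωB97M-V/def2-TZVP amounts to -10.0 kcal/mol, the cyclopropyl member's to -7.4 kcal/mol; the (methoxycarbonyl)methyl member's reaction energy is the lower of the two, by 2.6 kcal/mol.

The cyclopropyl member's reaction energy less the (methoxycarbonyl)methyl member's equals the energy of an exchange on paper, in which the cyclopropyl member's reaction runs forwards and the (methoxycarbonyl)methyl member's backwards.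

On going from M06-2X/def2-TZVP to ωB97M-V/def2-TZVP the reaction energy of the (methoxycarbonyl)methyl member shifts by +2.5 kcal/mol, the one of the cyclopropyl member by +2.5 kcal/mol: the difference stays at +2.6 kcal/mol, the same to the tenth.

For 196 pairs from 185 reactions of the class, 0.3 kcal/mol is the median size of a difference's change, 3.0 kcal/mol that of a reaction energy's shift; in eight pairs out of ten the change is 0.6 kcal/mol or less; 144 pairs can be ranked at M06-2X/def2-TZVP, and at ωB97M-V/def2-TZVP the ranking is unchanged in 134, reversed in none and lost, as too close, in 10; this pair was itself counted.

In the case of one more pair from this class, take the difference as it stands at M06-2X/def2-TZVP and use that value at ωB97M-V/def2-TZVP: eight pairs out of ten stay within 0.6 kcal/mol; the ranking is kept in 134 of 144 ranked pairs; single reaction energies are shifted at least twice as much, 3.0 kcal/mol against 0.3 kcal/mol in the median; whether either level is right in itself, these counts do not say.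

The rule holds exactly here: the difference is the same to the tenth at both settings; at M06-2X/def2-TZVP as at ωB97M-V/def2-TZVP, the lower reaction energy belongs to the (methoxycarbonyl)methyl member.

How often such an estimate holds was counted on some computed cases of the class; for further cases it may hold less often.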